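How does propyne add across this methoxy-bearing ring, and how high is the barrier on the way?

Begin with the drawing: `CO[c:5]1[cH:6][cH:1]oc(=O)[cH:7]1.C[C:2]#[CH:4]>>CO[C:5]1=[CH:6][C@H:1]2OC(=O)[C@@H:7]1[C:2](C)=[CH:4]2`. The pyrone is a six-membered ring. Its methoxy group sits on C5, and C5 stands between C6 and C7. C7 is bonded to the carbonyl carbon of the ester group, and C1 is bonded to the ring oxygen. In propyne, C2 carries the methyl group and C4 carries a hydrogen.

The step drawn here, read from left to right, is a Diels-Alder reaction of a 2-pyrone with an alkyne.

Two bonds form, C7-C2 and C1-C4. In the drawn structures C5-C6 rises to a double bond, while C7-C5 and C6-C1 drop to single bonds and C2-C4 drops from a triple to a double bond.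

Now take the structures alone. The forecaster reasoned that the two partners are poorly matched electronically. It reasoned that propyne has only a weak methyl donor. The forecaster concluded that the barrier should exceed that of a typical activated pair. It thought that the methyl group makes C4 the more nucleophilic end of the alkyne. The forecaster reasoned that C1 beside the ring oxygen should be the more electrophilic end of the diene. C1-C4 should therefore form before C7-C2 in one continuous descent with no intermediate. The forecaster expected the transition state to sit roughly midway.

Before we walk the path, we need two conventions. What follows is electronic energy at B3LYP-D3(BJ)/def2-SVP in the gas phase wherever nothing else is named, with each barrier counted from the complex of the two partners. Charges are IAO charges and bond orders are Wiberg bond orders in the IAO basis.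

Keep your eye on C7 and C2, and on C1 and C4: 26% into the stretch of the path in which the bonds change, the electronic energy at B3LYP-D3(BJ)/def2-SVP in the gas phase stands at 24.0 kcal/mol above the complex of the two partners; C7-C2 is 2.48 Å long (bond order 0.15), C1-C4 is 2.25 Å long (0.23).

Where does the transition state lie? The transition state comes at 38% of the stretch of the path in which the bonds change. As to its position, the blind forecast that the transition state would be central does not hold: judged by how far the bond changes have come at the transition state, 34% on average (under 40% early, over 60% late), the transition state is early; the per cent of the stretch says where it lies on the way, which is another measure.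

How high is that saddle point? The saddle point carries a barrier in electronic energy above the complex of the two partners at ωB97M-V/def2-TZVP//B3LYP-D3(BJ)/def2-SVP in the gas phase that comes to 29.1 kcal/mol. Beside it stands a barrier in electronic energy above the complex of the two partners at B3LYP-D3(BJ)/def2-SVP in the gas phase that comes to 26.3 kcal/mol. The blind forecast of 27.0 kcal/mol for the barrier in electronic energy above the complex of the two partners at B3LYP-D3(BJ)/def2-SVP in the gas phase came out 0.7 kcal/mol too high, which counts as a hit.

Do the two new bonds change together or one after the other? C1-C4 reaches half of its change at 44% of the stretch of the path in which the bonds change, and C7-C2 reaches half of its change at 54% of that stretch. The blind forecast that C1-C4 would change before C7-C2 along the path has the numbers leaning its way: they put C1-C4 ahead, though not by enough on every measure for a firm call. For the shape of the whole path, the forecast that the path would run in one stage holds: the path runs in one stage.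

Beyond the saddle point the bonds to read are C7-C2 and C1-C4. 76% into the stretch of the path in which the bonds change, the electronic energy at B3LYP-D3(BJ)/def2-SVP in the gas phase stands at 0.9 kcal/mol above the complex of the two partners; C7-C2 is 1.98 Å long (bond order 0.72), C1-C4 is 1.68 Å long (0.88). At 76% of that stretch the path is not yet at its end: the energy there lies 32.1 kcal/mol above the minimum at the product end of the path. The calculation finds a reaction energy in electronic energy between the minima at the two ends of the path at B3LYP-D3(BJ)/def2-SVP in the gas phase that comes to -31.2 kcal/mol.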